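`[CuH:4]<-1(<-[C]2N(c3c(cc(cc3C)C)C)C=CN2c2c(cc(cc2C)C)C)<-[CH2:3]=[CH:1]1CN1C(=C(C(=O)OCC)[C@@H](c2ccccc2)NC1=O)C`

The organic partner is an allyl group on a ring nitrogen of a cyclic urea, a ring that also carries a methyl group, a phenyl group and an ethyl ester, and the alkene of that allyl group, C1-C3, is held side-on by Cu4. The step runs `[CuH:4]<-1(<-[C]2N(c3c(cc(cc3C)C)C)C=CN2c2c(cc(cc2C)C)C)<-[CH2:3]=[CH:1]1CN1C(=C(C(=O)OCC)[C@@H](c2ccccc2)NC1=O)C>>[Cu:4](<-[C]1N(c2c(cc(C)cc2C)C)C=CN1c1c(cc(C)cc1C)C)[CH2:3][CH2:1]CN1C(=O)N[C@@H](C(C(OCC)=O)=C1C)c1ccccc1`. The step is the shift of a hydride from copper to the inner carbon of a bound alkene. The ligands on Cu4 at the start include a dimesityl imidazolylidene carbene, and H4 is bonded to Cu4 as well. C1 bears the methylene group that leads to the ring nitrogen, while C3 is the terminal carbon of the alkene. As the drawing has it, C1-H4 forms, and Cu4-H4 and Cu4-C1 break. The bond Cu4-C3 remains throughout, and the product is a copper alkyl, a propyl chain held through C3 with the urea ring at its far end. Three matters stay open in the drawing. Did the calculation choose the carbon that receives H4? The direction of addition was set by the drawing and not found by the calculation, and the direction with Cu4 on C1 is not told here. Does the hydride have another group in the molecule to attack? Whether the hydride would take another group of the molecule first was not examined. Which spin state applies? The complex was treated as a singlet at all three points. A neural network potential named OrbMol v2 yielded both geometries and energies; the potential was trained to reproduce ωB97M-V/def2-TZVPD, and geometries and energies carry a correction from a small network, which learned at that level from related steps but from none that leave copper on the end carbon. What happens around H4 on the way up? Cu4-H4 is 1.56 Å at the outset and 1.62 Å at the top. Cu4-C1 passes from 2.02 Å at the outset to 2.05 Å at the top. C1-H4 is 1.60 Å at the top, and at the outset C1-C3 is 1.38 Å, at the top 1.44 Å. At the finish, C1 carries the former H4 and Cu4 holds C3 alongside the carbene. Bond lengths at the end are not given, as too few were checked. Barriers are counted from the starting minimum, in gas-phase electronic energy. The step makes a climb of 13.2 kcal/mol to the saddle point. The path was followed from a single starting conformer. The step ends 19.4 kcal/mol below its start, which leaves a barrier of 32.6 kcal/mol for the way back. Electronic energies include no zero-point energy, while a hydrogen moves in this step.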